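`C/[C:4]([CH3:9])=[CH:8]/[CH:5]=[N:6]/c1cccc([N+](=O)[O-])c1`

Take the drawing first and look at what sits around the reacting atoms. N6 is doubly bonded to C5 and carries a benzene ring with a nitro group on it. C5 bears one hydrogen and is joined to C8, which also bears one hydrogen. C8 is doubly bonded to C4, and C4 carries two methyl groups. One of these is C9, and one of its three hydrogens is H9. You have the whole step here: `C/[C:4]([CH3:9])=[CH:8]/[CH:5]=[N:6]/c1cccc([N+](=O)[O-])c1>>C[C:4](=[CH2:9])/[CH:8]=[CH:5]\[NH:6]c1cccc([N+](=O)[O-])c1`.

The step drawn here, read from left to right, is a [1,5] sigmatropic shift of hydrogen from a methyl group, cis to the imine carbon and facing the lone pair of nitrogen, to the nitrogen of a 1-azadiene, giving a dienamine.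

Which atoms do you watch? Count along the chain from C9 to N6 and you pass C4, C8 and C5 on the way. Which bonds must change as drawn? H9-N6 forms and H9-C9 breaks. C9-C4 rises to a double bond, C4-C8 drops to a single bond, C8-C5 rises to a double bond, and C5-N6 drops to a single bond. The other methyl group on C4 and the ring on N6 stay where they are. In the drawn product C9 is a methylene end, and N6 bears the former H9 and the ring.

Now for two conventions you need on the path. Unless something else is named, an energy here is an electronic energy at B3LYP-D3(BJ)/def2-SVP in the gas phase, and a barrier is counted from the minimum at the reactant end of the path. The bond orders are of Wiberg's kind, in the IAO basis.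

Follow H9 from C9 towards N6. Where does the transition state lie? The transition state comes at 44% of the stretch of the path in which the bonds change. Turn to H9 and its two bonds, H9-C9 and H9-N6: at 44% of the stretch of the path in which the bonds change the electronic energy at B3LYP-D3(BJ)/def2-SVP in the gas phase is 25.2 kcal/mol above the minimum at the reactant end of the path, with H9-N6 at 1.32 Å (bond order 0.44), H9-C9 at 1.40 Å (0.44). How much of their change have these two bonds made there? The two forming and breaking bonds have made 52% of their change in bond order at the transition state, on average: by that measure (under 40% early, over 60% late) it is central; where it lies on the way, in per cent of the stretch, is another measure.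

How high is that saddle point? The calculation gives a 25.2 kcal/mol barrier above the minimum at the reactant end of the path, in electronic energy at B3LYP-D3(BJ)/def2-SVP in the gas phase. Beside it stands a 29.3 kcal/mol barrier above the minimum at the reactant end of the path, in electronic energy at ωB97M-V/def2-TZVP//B3LYP-D3(BJ)/def2-SVP in the gas phase. Along the path the bonds change in one stage.

Now take H9-N6 and H9-C9 once more, on the other side of the saddle: at 96% of the stretch of the path in which the bonds change the electronic energy at B3LYP-D3(BJ)/def2-SVP in the gas phase is 9.2 kcal/mol above the minimum at the reactant end of the path, with H9-N6 at 1.02 Å (bond order 0.82), H9-C9 at 1.93 Å (0.06). The path goes on beyond the point at 96% of that stretch: the energy there is still 7.6 kcal/mol above the minimum at the product end of the path. The calculation finds a reaction energy between the minima at the two ends of the path, in electronic energy at B3LYP-D3(BJ)/def2-SVP in the gas phase that comes to 1.6 kcal/mol.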